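I start with what the forecaster had. It saw the structures, the bonds that change, the level, the medium and the question. It saw no number of the calculation: no barrier, no length, no bond order. So I begin where it began, with the drawing.

`Clc1ccccc1/[CH:7]=[CH:9]/[CH2:4][O:8][C:2](C(Cl)(Cl)Cl)=[NH:1]>>Clc1ccccc1[C@H:7]([NH:1][C:2](C(Cl)(Cl)Cl)=[O:8])[CH:9]=[CH2:4]`

As drawn, from left to right, this step is a [3,3]-sigmatropic rearrangement of an allylic imidate to an amide (the Overman type).

I read the left side atom by atom. N1 is double-bonded to C2. C2 also carries O8 and the trichloromethyl group. O8 is bonded to C4, a methylene carbon. C4 is bonded to C9, and C9 is double-bonded to C7. C7 carries the aryl ring, and that ring has a chlorine in its ortho position. Now the right side. N1 sits on C7, C2 is a carbonyl carbon with O8 as its oxygen, and C9 and C4 make the vinyl end. So N1-C7 forms and O8-C4 breaks. C2-O8 rises to a double bond and N1-C2 drops to a single bond. C4-C9 rises to a double bond and C9-C7 drops to a single bond. I commit to that bookkeeping.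

Next comes the forecaster's reasoning. The forecaster reasoned that the change from imidate to amide would drive the step. It expected an exothermic, concerted path. The forecaster thought the trichloromethyl group would make N1 a weaker nucleophile at C7. It reasoned that the same group would weaken the O8-C4 bond. The aryl group should stabilise partial positive charge at C7. The ortho chlorine should raise the barrier slightly. From these points it guessed a value for the barrier. The forecaster reasoned that O8-C4 would stretch because that bond would be weak and polarized. It expected N1-C7 to stay long. It concluded that the exothermic step and the long forming bond would mean an early transition state.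

Now I go to the calculation, one question at a time. The reacting atoms form a ring of six atoms at the transition state, and its shape is a chair.

I take the breaking bond. The optimised structures carry an O8-C4 distance of 1.43 Å at the reactant end of the path and an O8-C4 distance of 2.06 Å at the transition state. The forecast of 2.00 Å for O8-C4 came out 0.06 Å too short, which counts as a hit.

I take the forming bond. On that side I find an N1-C7 distance of 1.47 Å at the product end of the path and an N1-C7 distance of 2.25 Å at the transition state. The forecast of 2.30 Å for N1-C7 came out 0.05 Å too long, which counts as a hit.

How far has each bond come? Charges are IAO charges and bond orders are Wiberg bond orders in the IAO basis, at B3LYP-D3(BJ)/def2-SVP. The saddle point has an N1-C7 bond order of 0.27 at the transition state and an O8-C4 bond order of 0.31. N1-C7 stands at 28% of its change in bond order. O8-C4 stands at 66% of its change in bond order. On average the two forming and breaking bonds stand at 47% of their change in bond order. The blind forecast that the transition state would be early does not hold: this is a central transition state. O8-C4 is further along than N1-C7 at the transition state. The path has a single stage.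

What of the other bonds in the ring? In the allyl part the same structure has a C4-C9 bond order of 1.48 at the transition state and a C9-C7 bond order of 1.42. In the imidate part it has a C2-O8 bond order of 1.42 and an N1-C2 bond order of 1.55.

Charges next, each atom at both points. On O8 the calculation has a charge of -0.33 e on O8 at the reactant end of the path and a charge of -0.44 e on O8 at the transition state. On C7 I read a charge of -0.14 e on C7 at the reactant end of the path and a charge of -0.01 e on C7 at the transition state.

That leaves the energy. Energies are given in electronic energy at PBE0-D3(BJ)/def2-TZVP//B3LYP-D3(BJ)/def2-SVP in the gas phase, unless something else is named, and a barrier is counted from the minimum at the reactant end of the path. The step comes with a reaction energy of -13.0 kcal/mol in electronic energy between the minima at the two ends of the path at PBE0-D3(BJ)/def2-TZVP//B3LYP-D3(BJ)/def2-SVP in the gas phase.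

What does a continuum medium do to the climb? I take acetonitrile. Going from the gas phase to a conductor-like polarizable continuum model of acetonitrile at B3LYP-D3(BJ)/def2-SVP, in electronic energy, lowers the barrier, counted from the reactant at its lowest located minimum, by 2.1 kcal/mol. Going from the gas phase to the SMD (solvation model based on density) continuum model of acetonitrile at B3LYP-D3(BJ)/def2-SVP, in electronic energy, lowers the barrier, counted from the reactant at its lowest located minimum, by 1.8 kcal/mol. Then I take toluene. Going from the gas phase to a conductor-like polarizable continuum model of toluene at B3LYP-D3(BJ)/def2-SVP, in electronic energy, lowers the barrier, counted from the reactant at its lowest located minimum, by 1.1 kcal/mol. Going from the gas phase to the SMD (solvation model based on density) continuum model of toluene at B3LYP-D3(BJ)/def2-SVP, in electronic energy, moves the barrier, counted from the reactant at its lowest located minimum, by 0.9 kcal/mol, which counts as about the same.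

Last comes the height of the climb itself. The barrier in electronic energy above the minimum at the reactant end of the path in the gas phase, always with the saddle point and the minima on both sides as optimised at B3LYP-D3(BJ)/def2-SVP, comes to 28.5 kcal/mol at B3LYP-D3(BJ)/def2-SVP, 31.9 kcal/mol at B3LYP/6-31G(d), 33.1 kcal/mol at PBE0-D3(BJ)/def2-SVP, 36.5 kcal/mol at ωB97X-D/def2-SVP and 31.5 kcal/mol at PBE0-D3(BJ)/def2-TZVP. The blind forecast of 30.0 kcal/mol for the barrier in electronic energy above the minimum at the reactant end of the path at PBE0-D3(BJ)/def2-TZVP//B3LYP-D3(BJ)/def2-SVP in the gas phase came out 1.5 kcal/mol too low, which counts as a hit.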